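`C[C:2](=[O:6])[CH:7]=[C:3]=[O:1].FC(F)(F)[C:10]#[CH:5]>>C[c:2]1[o:6][cH:5][c:10](C(F)(F)F)[c:3](=[O:1])[cH:7]1`

`C[C:2](=[O:6])[CH:7]=[C:3]=[O:1].CC[C:10]#[CH:5]>>CC[c:10]1[c:3](=[O:1])[cH:7][c:2](C)[o:6][cH:5]1`

Taken from left to right as drawn, the one reaction is a [4+2] cycloaddition of an alpha-oxoketene with an alkyne to a 4H-pyran-4-one and so is the other.

The single change between the two structures is the group on C10: the trifluoromethyl member has a trifluoromethyl group there, the ethyl member an ethyl group. On the left-hand side of each reaction stand two molecules: the alpha-oxoketene, the same in both members, and a terminal alkyne, whose triple bond joins C10 to C5. On the right-hand side of each stands one molecule, with a ring of six atoms and a carbonyl oxygen, O1, outside the ring. Two bonds form, in both members alike: O6-C5 and C3-C10. The ring they close runs through O6, C5, C10, C3, C7 and C2. No link between two atoms is gone in either member. O6-C2 drops to a single bond, and so does C7-C3, while C2-C7 rises to a double bond. C5-C10, triple on the left-hand side, is drawn as a double bond on the right-hand side. The group stands directly on C10 on both sides, and so on an atom whose bonds change; on the right-hand side that atom is the ring carbon between C5 and C3.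

Either member's reaction energy is a difference between the separate, relaxed molecules of the two sides: right-hand side less left-hand side; the four reaction energies are computed at B3LYP-D3(BJ)/def2-SVP for the gas phase; reaction energies are ranked with their signs, the more negative being the lower, and not ranked at 1.0 kcal/mol or less apart; neither kind of energy has structures of its own: structures and harmonic frequencies are those of B3LYP-D3(BJ)/def2-SVP; a molecule's zero-point-corrected energy takes in, beside the electronic energy, the energy that its harmonic vibrations keep at absolute zero. In electronic energy the reaction energy of the trifluoromethyl member is -68.6 kcal/mol and that of the ethyl member -63.9 kcal/mol: a difference of 4.7 kcal/mol, and the trifluoromethyl member lies lower. In the zero-point-corrected energy the trifluoromethyl member shows a reaction energy of -62.9 kcal/mol, the ethyl member one of -58.0 kcal/mol, so that the trifluoromethyl member lies 4.9 kcal/mol lower. The difference, the ethyl member's reaction energy less the trifluoromethyl member's, is what a formal exchange would cost or give: the ethyl member's reaction forwards together with the trifluoromethyl member's backwards. The shifts from electronic energy to the zero-point-corrected energy are +5.7 kcal/mol (the trifluoromethyl member) and +5.9 kcal/mol (the ethyl member); with its sign, the difference is +4.7 kcal/mol before and +4.9 kcal/mol after the change, 0.2 kcal/mol apart. From 229 reactions of this class 333 pairs were formed and counted: the median sizes are 5.6 kcal/mol for the shift of a reaction energy and 0.1 kcal/mol for the change of a difference; in eight pairs out of ten the change stays at 0.3 kcal/mol or less; of 217 pairs with a lower member in electronic energy, that member is still the lower in the zero-point-corrected energy in 214, the other one in none, and the call is too close in 3; this pair was itself counted. For a pair of the class that was not counted, carry the difference in electronic energy over unchanged; eight times out of ten the difference in the zero-point-corrected energy lies within 0.3 kcal/mol of that; the lower member stays the lower in 214 of 217 pairs that can be ranked; for a single reaction energy the median shift is 5.6 kcal/mol, two times the difference's 0.1 kcal/mol or more; the counts compare one setting with the other and give no verdict on the harmonic treatment. This pair: a change of 0.2 kcal/mol in the difference, within the 0.3 kcal/mol that covers eight pairs in ten; the ranking is the same both times: the trifluoromethyl member lies lower in electronic energy and in the zero-point-corrected energy.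

How often such an estimate holds was counted on some computed cases of the class; for further cases it may hold less often.

B3LYP-D3(BJ)/def2-SVP puts the electronic reaction energies too low: on the same geometries ωB97M-V/def2-TZVP gives -61.8 kcal/mol for the trifluoromethyl member and -56.9 kcal/mol for the ethyl member.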